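Two bonds are at stake in `CC(N)[N+:1](C)([O-:4])[C:6](C)(C)C>>CC(N)[N:1](C)[O:4][C:6](C)(C)C`: C6-O4 has to be made and C6-N1 has to be broken. This step is classed by the bonds that change in it: a carbon-oxygen bond forms and a carbon-nitrogen bond breaks; the other members are steps that start from one molecule, taken from a public data set and computed anew, that share this pattern. The class takes in which changing bonds share an atom and leaves out all else in a structure; in size the members go up to 10 non-hydrogen atoms. The reactant is an amine oxide, a neutral molecule that carries two formal charges on adjacent atoms: plus on N1 and minus on O4. N1 has four neighbours. One is O4, which has no other bond to a non-hydrogen atom. One is a methyl group. One is C6, the quaternary carbon of a tert-butyl group, which carries three methyl groups and N1 and bears no hydrogen. The fourth is an unlabelled carbon that carries a methyl group, a primary amino group and one hydrogen. This carbon is a stereocentre, drawn with no configuration. N1, with its four different groups, is a stereocentre drawn in the same way. Neither side of the reaction contains a ring. Three labelled atoms take part in the change, and C6 is the atom that the two changing bonds have in common, with N1 at the end of the one and O4 at the end of the other. The product is an alkoxyamine with C6-O4 as its new bond: O4, now uncharged, bears N1 and C6, and N1, now uncharged, bears O4, the methyl group and the amino-bearing carbon. Electronic energies in the gas phase, barriers from the minimum at the reactant end of the path; both levels on geometries from B3LYP-D3(BJ)/def2-SVP. From B3LYP/def2-SVP to B3LYP-D3(BJ)/def2-SVP this step's barrier goes from 49.0 kcal/mol to 50.9 kcal/mol: by +1.9 kcal/mol. Eight of ten of the 145 steps of its class computed alike show a move between +0.2 kcal/mol and +1.2 kcal/mol, with a median of +0.8 kcal/mol: this step lies over the upper end of that span. To estimate the barrier at B3LYP-D3(BJ)/def2-SVP of a next step computed alike, take its barrier at B3LYP/def2-SVP, add the median of the class and keep 0.6 kcal/mol as allowance; eight of ten or more of the counted steps lay inside. On this step itself the barrier at B3LYP/def2-SVP lies 1.9 kcal/mol from the one at B3LYP-D3(BJ)/def2-SVP; the median added brings it to 49.8 kcal/mol, 1.1 kcal/mol away: outside the allowance. This step is itself among the 145 steps counted.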